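Look at the reaction on the board, and read it from left to right: `CS(=O)(=O)/[CH:9]=[CH:5]/[CH:6]=[CH2:1].C[C:3]#[C:7]C#N>>CS(=O)(=O)[C@@H:9]1[CH:5]=[CH:6][CH2:1][C:3](C)=[C:7]1C#N`

Which bonds have to be made and which broken? Two bonds form, C1-C3 and C9-C7. C6-C5 rises to a double bond, while C1-C6 and C5-C9 each drop to a single bond. C3-C7 is drawn triple on the left and double on the right. Now walk around the product and you count a six-membered ring of C9, C5, C6, C1, C3 and C7. C9 carries the methylsulfonyl group, C3 a methyl group and C7 the cyano group.

The step drawn here, read from left to right, is a Diels-Alder reaction with an alkyne as the dienophile.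

At the saddle point the reacting atoms form a ring of six atoms. Where was that saddle point found? The saddle point and the minima on both sides were optimised at B3LYP-D3(BJ)/def2-SVP, and M06-2X/def2-TZVP and ωB97X-D/def2-TZVP are single points on those geometries. So you have three levels and two questions. How high is the barrier at each level, and how far does the number differ from level to level?

The setting, unless another is named: electronic energy, B3LYP-D3(BJ)/def2-SVP, the gas phase, with a barrier measured from the separated molecules.

Take the shifts to begin with, one single-point level at a time. Set against B3LYP-D3(BJ)/def2-SVP, M06-2X/def2-TZVP//B3LYP-D3(BJ)/def2-SVP raises the barrier, counted from the separated molecules, by 7.8 kcal/mol; both barriers are in electronic energy in the gas phase. And the other single-point level? Set against B3LYP-D3(BJ)/def2-SVP, ωB97X-D/def2-TZVP//B3LYP-D3(BJ)/def2-SVP raises the barrier, counted from the separated molecules, by 8.4 kcal/mol; both barriers are in electronic energy in the gas phase.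

What are the barriers themselves? In the calculation, with the saddle point and the minima on both sides kept as optimised at B3LYP-D3(BJ)/def2-SVP, the barrier in electronic energy above the separated molecules in the gas phase comes to 19.0 kcal/mol at B3LYP-D3(BJ)/def2-SVP, 26.8 kcal/mol at M06-2X/def2-TZVP and 27.4 kcal/mol at ωB97X-D/def2-TZVP.

Now the reaction energies, in the same order of levels. What do the optimised structures give? You find a -67.6 kcal/mol reaction energy in electronic energy between the separate, relaxed molecules of the two sides at B3LYP-D3(BJ)/def2-SVP in the gas phase. The next single point comes to a -61.8 kcal/mol reaction energy in electronic energy between the separate, relaxed molecules of the two sides at M06-2X/def2-TZVP//B3LYP-D3(BJ)/def2-SVP in the gas phase. The remaining single point brings a -63.9 kcal/mol reaction energy in electronic energy between the separate, relaxed molecules of the two sides at ωB97X-D/def2-TZVP//B3LYP-D3(BJ)/def2-SVP in the gas phase.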